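Pentafluoroethyl member: `C/[N+:5]([CH2-:2])=[CH:8]/C#N.FC(F)(F)C(F)(F)[CH:4]=[CH2:6]>>C[N:5]1[CH2:2][CH2:6][C@@H:4](C(F)(F)C(F)(F)F)[C@@H:8]1C#N`

Cyclopropyl member: `C/[N+:5]([CH2-:2])=[CH:8]/C#N.C1CC1[CH:4]=[CH2:6]>>C[N:5]1[CH2:2][CH2:6][C@@H:4](C2CC2)[C@@H:8]1C#N`

Taken from left to right as drawn, each of the two reactions is a 1,3-dipolar cycloaddition of an azomethine ylide to an alkene.

One group is swapped between the two, and nothing else: a pentafluoroethyl group in the pentafluoroethyl member, a cyclopropyl group in the cyclopropyl member. Left-hand side, both cases: two separate molecules. One is the ylide, identical in both members: N5 carries a methyl group and a formal positive charge, is bonded to C2, a methylene end with a formal negative charge, and is double-bonded to C8, which carries a cyano group. The other is an alkene, with C4 double-bonded to the terminal methylene C6. Right-hand side, both cases: one molecule, a saturated five-membered ring running N5, C2, C6, C4, C8 and back to N5. Two bonds are new: C8-C4 forms and C2-C6 forms. C4-C6 drops to a single bond. The ylide's carbon-nitrogen double bond is gone as well, a single bond stands in its place, and the formal charges are gone too. Now the swapped group. It stands on C4 on both sides, so directly on an atom whose bonds change: an alkene carbon on the left, a ring carbon bonded to C6 and C8 on the right. In the pentafluoroethyl member C4 is attached to a carbon carrying two fluorines and a trifluoromethyl group; in the cyclopropyl member, to a carbon of a three-membered ring.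

Lower means more negative or less positive, and a lower member is named only where the two differ by more than 1.0 kcal/mol; for both members the reaction energy is taken between the separate, relaxed molecules of the two sides, right-hand side less left-hand side; only the medium changes; the reaction energies stay electronic and at B3LYP-D3(BJ)/def2-SVP; reactants and products keep their gas-phase structures, and the solvent model is applied to these in a single-point calculation.

The reaction energies in the gas phase are -60.3 kcal/mol (the pentafluoroethyl member) and -57.1 kcal/mol (the cyclopropyl member); the two differ by 3.2 kcal/mol, with the pentafluoroethyl member the lower.

The pentafluoroethyl member has a reaction energy of -57.4 kcal/mol in a conductor-like polarizable continuum model of toluene, the cyclopropyl member one of -54.1 kcal/mol; the difference comes to 3.3 kcal/mol, and the lower value belongs to the pentafluoroethyl member.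

The cyclopropyl member's reaction energy less the pentafluoroethyl member's equals the energy of an exchange on paper, in which the cyclopropyl member's reaction runs forwards and the pentafluoroethyl member's backwards.

Between the gas phase and the conductor-like model of toluene the shifts in reaction energy are +2.9 kcal/mol for the pentafluoroethyl member, +3.0 kcal/mol for the cyclopropyl member; with its sign, the difference is +3.2 kcal/mol before and +3.3 kcal/mol after the change, 0.1 kcal/mol apart.

The count for this class covers 603 pairs built from 487 reactions: the median sizes are 2.0 kcal/mol for the shift of a reaction energy and 0.3 kcal/mol for the change of a difference; in eight pairs out of ten the change stays at 0.6 kcal/mol or less; a lower member is named in the gas phase in 488 pairs; in the conductor-like model of toluene that member stays lower in 475, gives way in none, and the call is too close in 13; the pairs counted for the class include this pair.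

For one more pair from the class, no correction is applied: the difference in the gas phase is taken over in the conductor-like model of toluene, and eight times out of ten that misses by 0.6 kcal/mol or less; the ranking is kept in 475 of 488 ranked pairs; single reaction energies are shifted at least twice as much, 2.0 kcal/mol against 0.3 kcal/mol in the median; the counts compare one setting with the other and give no verdict on the continuum model.

The rule, applied to this pair, misses by 0.1 kcal/mol, within the 0.6 kcal/mol allowed; in the gas phase as in the conductor-like model of toluene, the lower reaction energy belongs to the pentafluoroethyl member.

How often such an estimate holds was counted on some computed cases of the class; for further cases it may hold less often.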